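`N#C[C@H:5]([CH2:6]C(F)(F)F)[O:8][CH:9]=[O:3]>>N#C/[CH:5]=[CH:6]/C(F)(F)F.[O:8]=[CH:9][OH:3]`

`C[CH2:6][C@@H:5](C#N)[O:8][CH:9]=[O:3]>>C/[CH:6]=[CH:5]/C#N.[O:8]=[CH:9][OH:3]`

As drawn, from left to right, either reaction is an ester pyrolysis (syn elimination of an acid from a carboxylic or carbonic ester).

Between the trifluoromethyl member and the methyl member one group changes: C6 bears a trifluoromethyl group in the former and a methyl group in the latter. Each reactant is a formate ester. Its ester oxygen O8 links C5 to the formyl carbon C9, and O3 is the carbonyl oxygen on C9. C5 carries a cyano group and one hydrogen and is bonded to C6, a methylene carbon that holds H6. In both reactions H6 passes from C6 to O3: H6-C6 breaks and H6-O3 forms. C5-O8 breaks as well. C6-C5 rises to a double bond, O8-C9 rises to a double bond, and C9-O3 drops to a single bond. At the transition state the reacting atoms form a ring of six atoms: H6, O3, C9, O8, C5 and C6. The changed group is attached directly to C6, a ring atom that loses a bond to hydrogen; none of the group's own bonds is drawn to change. The products are formic acid, with O8 double-bonded to C9 and the former H6 on O3, and an alkene that keeps the cyano group on C5 and the changed group on C6.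

The geometries come from B3LYP-D3(BJ)/def2-SVP for both levels; a barrier means, for both members, the height above the reactant at its lowest located minimum; the kind of energy and the medium stay the same throughout: electronic energy, in the gas phase; two barriers that lie 1.0 kcal/mol or less apart count as too close to call.

At B3LYP-D3(BJ)/def2-SVP, the trifluoromethyl member has a barrier of 45.6 kcal/mol and the methyl member one of 48.2 kcal/mol, a gap of 2.6 kcal/mol with the trifluoromethyl member as the lower.

The trifluoromethyl member comes to a barrier of 45.5 kcal/mol at B3LYP-D3(BJ)/def2-TZVP, the methyl member to one of 47.6 kcal/mol: the two lie 2.1 kcal/mol apart, and the trifluoromethyl member has the lower barrier.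

The change from B3LYP-D3(BJ)/def2-SVP to B3LYP-D3(BJ)/def2-TZVP moves the trifluoromethyl member's barrier by -0.1 kcal/mol and the methyl member's by -0.6 kcal/mol; the gap between the two, counted as the methyl member's barrier less the trifluoromethyl member's, changes from +2.6 kcal/mol to +2.1 kcal/mol, by 0.5 kcal/mol.

With 204 pairs of 220 reactions of this class counted, by size, the median move is 1.0 kcal/mol for a barrier and 0.5 kcal/mol for a gap, and eight gaps of ten move by 1.2 kcal/mol or less; the order that is called at B3LYP-D3(BJ)/def2-SVP, in 146 pairs, stands at B3LYP-D3(BJ)/def2-TZVP in 132, is turned round in none and is too close to call in 14; this pair is one of those counted.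

Where a further pair of the class comes in, the gap at B3LYP-D3(BJ)/def2-TZVP is usually found within 1.2 kcal/mol of the gap at B3LYP-D3(BJ)/def2-SVP; the barriers themselves move at least twice as far: 1.0 kcal/mol in the median against 0.5 kcal/mol; these numbers are on the change of level alone, not on how true either level is.

This pair's gap moves by 0.5 kcal/mol, within the allowance of 1.2 kcal/mol; the trifluoromethyl member has the lower barrier at B3LYP-D3(BJ)/def2-SVP and at B3LYP-D3(BJ)/def2-TZVP alike: the order holds.

How often such an estimate holds was counted on some computed cases of the class; for further cases it may hold less often.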